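`CC(=O)OC[C@:1]1([N:3](C)C)[N:7]=[N:9]1`

Two groups sit on the carbon C1 of the reactant `CC(=O)OC[C:1]1([N:3](C)C)[N:7]=[N:9]1`: a dimethylamino group, attached through N3, and a methylene group that carries an acetate ester through its oxygen. The reaction, with labels on the atoms that take part, is `CC(=O)OC[C@:1]1([N:3](C)C)[N:7]=[N:9]1>>CC(=O)OC[C:1][N:3](C)C.[N:7]#[N:9]`. The step drawn here, read from left to right, is a loss of dinitrogen from a diazirine to a carbene.

C1 is also a ring atom. Its other two bonds run to N7 and N9, and these two nitrogens are joined to each other by a double bond, closing a three-membered ring of C1, N7 and N9. C1 therefore carries four single bonds: two within the ring and two to its substituents. N3 stands outside the ring, bound to C1 and to two methyl groups. The chain on the other side runs from C1 through the methylene carbon to the ester oxygen and on to the carbonyl carbon, which bears a methyl group. The reactant is a neutral molecule, and no atom in it bears a formal charge.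

Two bonds break in this step, C1-N7 and C1-N9, and both of them are ring bonds at C1. No new bond to a further atom is drawn. The bonds of the ester group, of the methylene group and of the two methyl groups on N3 are unchanged. N7-N9 rises to a triple bond, and the two nitrogens stand apart as dinitrogen, `N#N`. One molecule on the left of the arrow thus gives two on the right. In the other product, `CC(=O)OC[C:1][N:3](C)C`, the ring is gone and C1 bears just two bonds, one to N3 and one to the methylene carbon. C1-N3 is drawn as a single bond on both sides of the arrow.

B3LYP-D3(BJ)/def2-SVP for energies, geometries and harmonic frequencies alike, an ideal gas at 298.15 K and 1 atm; in this class one molecule passes through the saddle point, and barriers count from the reactant at its lowest located minimum. Added here are the changes in zero-point energy and thermal enthalpy and the entropy term, which is minus the temperature times the change in entropy. This reaction's barrier: 15.3 kcal/mol in electronic energy, 13.0 kcal/mol in free energy; the correction is -2.3 kcal/mol. One molecule keeps its translation and nearly all its rotation: the entropy term alone comes to -0.8 kcal/mol. 53 reactions counted for the class: a median correction of -2.1 kcal/mol, four in five between -2.8 kcal/mol and -1.3 kcal/mol; here it lies inside that range. For a further reaction of the class: its electronic barrier less 2.1 kcal/mol, margin 0.8 kcal/mol: enough in at least four of five counted reactions. What the median correction gives here, 13.2 kcal/mol, misses the computed 13.0 kcal/mol by 0.2 kcal/mol: inside the margin.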